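How high is the barrier of `CC/[CH:4]=[CH:3]/[C:7](C)=[N+:2]=[N-:6]>>CC[C@H:4]1[CH:3]=[C:7](C)[N:2]=[N:6]1`, and on what does that number depend?

C4-N6 forms, and it is the one new bond of the step. No bond is drawn as breaking. Around the new bond the drawn pattern shifts: C4-C3 drops to a single bond, C7-N2 drops to a single bond, and C3-C7 rises to a double bond. The reactant is an open chain in which C4 carries the ethyl group and C7 carries the methyl group and the diazo unit, with a formal positive charge on N2 and a formal negative charge on N6. The product is a five-membered ring with no formal charges. As drawn, from left to right, this step is a 1,5-electrocyclisation of a vinyldiazo compound to a 3H-pyrazole.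

Three questions stay open. What is the height of the barrier, and from which starting point is it counted? How far does it move when the level of theory changes? And how far does it move in a continuum medium?

The setting, unless another is named: electronic energy, ωB97M-V/def2-TZVP//B3LYP-D3(BJ)/def2-SVP, the gas phase, with a barrier measured from the reactant at its lowest located minimum. The step then carries a barrier of 25.3 kcal/mol at ωB97M-V/def2-TZVP//B3LYP-D3(BJ)/def2-SVP in the gas phase, in electronic energy, above the reactant at its lowest located minimum.

Only one molecule enters, so there is no pair of separated partners to count from. This molecule offers two zeros instead: its lowest minimum and the minimum at the reactant end of the path. The same saddle point also has a barrier of 23.8 kcal/mol at ωB97M-V/def2-TZVP//B3LYP-D3(BJ)/def2-SVP in the gas phase, in electronic energy, above the minimum at the reactant end of the path.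

The next thing to vary is the level of theory, with the geometries left untouched. On the geometries optimised at B3LYP-D3(BJ)/def2-SVP, the saddle point's and those of the minima on both sides, the barrier in electronic energy above the reactant at its lowest located minimum in the gas phase comes to 25.5 kcal/mol at B3LYP-D3(BJ)/def2-SVP, 27.4 kcal/mol at M06-2X/6-31G(d), 29.2 kcal/mol at M06-2X/def2-TZVP, 27.1 kcal/mol at ωB97X-D/def2-TZVP and 25.3 kcal/mol at ωB97M-V/def2-TZVP. Taken one at a time against the level of the geometries, going from B3LYP-D3(BJ)/def2-SVP to M06-2X/6-31G(d)//B3LYP-D3(BJ)/def2-SVP, in electronic energy in the gas phase, raises the barrier, counted from the reactant at its lowest located minimum, by 1.9 kcal/mol. Next, going from B3LYP-D3(BJ)/def2-SVP to M06-2X/def2-TZVP//B3LYP-D3(BJ)/def2-SVP, in electronic energy in the gas phase, raises the barrier, counted from the reactant at its lowest located minimum, by 3.7 kcal/mol. Likewise, going from B3LYP-D3(BJ)/def2-SVP to ωB97X-D/def2-TZVP//B3LYP-D3(BJ)/def2-SVP, in electronic energy in the gas phase, raises the barrier, counted from the reactant at its lowest located minimum, by 1.6 kcal/mol.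

The medium comes last, with two solvents, each in two continuum models. For the first solvent, at B3LYP-D3(BJ)/def2-SVP, in electronic energy, a conductor-like polarizable continuum model of acetonitrile in place of the gas phase moves the barrier, counted from the reactant at its lowest located minimum, by 0.7 kcal/mol: the two values count as about the same. In its second model, at B3LYP-D3(BJ)/def2-SVP, in electronic energy, the SMD (solvation model based on density) continuum model of acetonitrile in place of the gas phase lowers the barrier, counted from the reactant at its lowest located minimum, by 1.2 kcal/mol. Turning to the other solvent, at B3LYP-D3(BJ)/def2-SVP, in electronic energy, a conductor-like polarizable continuum model of toluene in place of the gas phase moves the barrier, counted from the reactant at its lowest located minimum, by 0.3 kcal/mol: the two values count as about the same. Finally, at B3LYP-D3(BJ)/def2-SVP, in electronic energy, the SMD (solvation model based on density) continuum model of toluene in place of the gas phase moves the barrier, counted from the reactant at its lowest located minimum, by 0.6 kcal/mol: the two values count as about the same.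

Where does the step lead once the ring has closed? The path ends with a -9.4 kcal/mol reaction energy at B3LYP-D3(BJ)/def2-SVP in the gas phase, in electronic energy, between the minima at the two ends of the path. The same path shows a -17.6 kcal/mol reaction energy at ωB97M-V/def2-TZVP//B3LYP-D3(BJ)/def2-SVP in the gas phase, in electronic energy, between the minima at the two ends of the path.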